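`C[C:2](=[O:8])[C:3](CC#N)=[C:7]=[O:9].C[C:1](C(F)(F)F)=[O:10]>>C[C:2]1=[C:3](CC#N)[C:7](=[O:9])[O:10][C@@:1](C)(C(F)(F)F)[O:8]1`

`CC(C)[C:3]([C:2](C)=[O:8])=[C:7]=[O:9].C[C:1](C(F)(F)F)=[O:10]>>CC(C)[C:3]1=[C:2](C)[O:8][C@@:1](C)(C(F)(F)F)[O:10][C:7]1=[O:9]`

Read from left to right, both reactions drawn here are of one class: each is a [4+2] cycloaddition of an alpha-oxoketene with a carbonyl compound to a 1,3-dioxin-4-one.

Common to the cyanomethyl member and the isopropyl member are the carbonyl partner and the reacting skeleton of the ketene. The partner is trifluoroacetone: its carbonyl carbon C1 carries a methyl group and a trifluoromethyl group and is double-bonded to O10. The ketene has an acetyl group on C3, with C2 as the acetyl carbon and O8 as its oxygen; C3 is double-bonded to C7, and C7 is double-bonded to O9. In both members two bonds form, O8-C1 and C7-O10, and no atom leaves either molecule. O8-C2 drops to a single bond, C3-C7 drops to a single bond, and C1-O10 drops to a single bond. C2-C3 rises to a double bond. The one group that differs stands on C3: in the cyanomethyl member it is a cyanomethyl group, whose methylene carbon carries the cyano group, and in the isopropyl member it is an isopropyl group, a branched carbon with two methyl groups. C3 is an end of neither new bond; it is directly bonded to C2 and to C7, and C7 is an end of the new C7-O10 bond. Each product is a six-membered ring of four carbon atoms and two oxygen atoms. In the products, O9 stands as a carbonyl oxygen on C7, and C1 carries O8, O10, the methyl group and the trifluoromethyl group.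

Either member's barrier starts from the separated molecules; two barriers that lie 1.0 kcal/mol or less apart count as too close to call; electronic energy and the gas phase apply to every barrier here; the energies at both levels rest on the geometries optimised at B3LYP-D3(BJ)/def2-SVP. At M06-2X/def2-TZVP one finds a barrier of 7.2 kcal/mol for the cyanomethyl member and of 8.3 kcal/mol for the isopropyl member: the cyanomethyl member has the lower barrier, by 1.1 kcal/mol. At ωB97M-V/def2-TZVP the barrier is 5.3 kcal/mol for the cyanomethyl member and 6.1 kcal/mol for the isopropyl member; the gap, 0.8 kcal/mol, is too close to call. The barriers move by -1.9 kcal/mol for the cyanomethyl member and by -2.2 kcal/mol for the isopropyl member between M06-2X/def2-TZVP and ωB97M-V/def2-TZVP; the isopropyl member's barrier less the cyanomethyl member's makes a gap of +1.1 kcal/mol before the change and of +0.8 kcal/mol after, a move of 0.3 kcal/mol. Over 628 counted pairs, made of 377 reactions of this class, by size, the median move is 1.3 kcal/mol for a barrier and 0.3 kcal/mol for a gap, and eight gaps of ten move by 0.6 kcal/mol or less; where the gap is called at M06-2X/def2-TZVP, in 302 pairs, the order holds at ωB97M-V/def2-TZVP in 245, turns in none and is too close to call in 57; this pair is one of those counted. With a further pair of the class in view, the estimate of the gap at ωB97M-V/def2-TZVP is the gap at M06-2X/def2-TZVP, to within 0.6 kcal/mol in eight cases of ten; a single barrier is another matter: its median move, 1.3 kcal/mol, is at least twice the gap's, 0.3 kcal/mol; these numbers leave aside how near either level comes to the truth. With 0.3 kcal/mol, the move of this pair's gap lies within the allowance of 0.6 kcal/mol; the order of the two is called at M06-2X/def2-TZVP and too close to call at ωB97M-V/def2-TZVP.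

How often such an estimate holds was counted on some computed cases of the class; for further cases it may hold less often.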